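The forecaster saw only the drawing: `O(C)[C@@]([O-:7])([NH2+:5]CCC)c1nc2ccc(C(F)(F)F)cc2nc1NCc1ccc(C#N)cc1.[nH:10]1cccc[c:9]1=[O:8]>>c1([C@@]([NH:5]CCC)([OH:7])OC)nc2c(nc1NCc1ccc(C#N)cc1)cc(cc2)C(F)(F)F.[n:10]1cccc[c:9]1[OH:8]`. The forecaster thought the charge-separated substrate would be very high in energy in the gas phase. I start from that thought. What happens here is a proton relay by way of 2-pyridone that turns a zwitterionic tetrahedral adduct into the neutral one.

I read the drawing before going on. In the substrate, N5 carries a positive charge and O7 carries a negative charge. Both atoms are bonded to one carbon. N5 also bears H5. In the pyridone, H10 sits on N10, and O8 sits on C9. Four drawn bonds change. N5-H5 breaks. N10-H10 breaks. O7-H10 forms. H5-O8 forms. In the products, O7 and O8 each carry a hydrogen, and neither product shows a formal charge. That is all the drawing gives me.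

Now I follow the forecaster's reasoning. The forecaster reasoned that a bare alkoxide beside an ammonium centre should be strongly driven to neutralise. It concluded that the barrier should be very small. Next came the two protons. The forecaster judged the alkoxide to be by far the strongest base present. It reasoned that H10 should run ahead of H5. That should leave a pyridonate-like ring. The forecaster thought that ring's oxygen would be basic enough to pull H5 from the ammonium. It expected O7-H10 to be only moderately stretched relative to a normal hydroxyl bond. It expected N5-H5 to be clearly lengthened, since the acidic proton should lean towards O8.

I turn to the calculation. Behind the geometries and energies stands OrbMol v2, a neural network potential. Barriers start from the path's first minimum, in gas-phase electronic energy; in that minimum the molecules lie together as a single complex.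

Height comes next. The calculation shows a barrier of 5.3 kcal/mol. The blind forecast of 3.0 kcal/mol for the barrier was 2.3 kcal/mol too low. The energy of the whole step is my next item. Here I write down a reaction energy of -2.4 kcal/mol, from one end of the path to the other, where the products lie together as one complex. One conformer and arrangement of the partners was followed, and a lower one may exist.

I have the energies, so I go to the bonds. Bond orders are Wiberg's, by GFN2-xTB. Around H10, I note an O7-H10 bond order of 0.51 at the saddle point and an N10-H10 bond order of 0.36. Around H5, the computed structure has an H5-O8 bond order of 0.22 and an N5-H5 bond order of 0.66. The carbonyl side of the pyridone shows an O8-C9 bond order of 1.37.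

Now the lengths, one proton at a time. I take H10 and its old partner. For N10, I put down an N10-H10 distance of 1.05 Å in the path's first minimum and an N10-H10 distance of 1.35 Å in the transition state. Its new partner is O7. There I put down an O7-H10 distance of 1.00 Å at the product end of the path and an O7-H10 distance of 1.15 Å in the transition state. The guess of 1.12 Å for O7-H10 ended up 0.03 Å too short.

I move to H5 and begin with O8. This contact has H5-O8 measuring 1.00 Å at the product end of the path and an H5-O8 distance of 1.44 Å in the transition state. H5-O8 in the transition state, 1.44 Å, is longer than O7-H10, 1.15 Å. One bond remains on my list. The optimised structures give N5-H5 of length 1.04 Å at the reactant end of the path and an N5-H5 distance of 1.12 Å in the transition structure. The guess of 1.20 Å for N5-H5 lay 0.08 Å too long. The potential mimics ωB97M-V in def2-TZVPD. The energy of the saddle point was lowered by three tenths of a kcal/mol, a correction fitted to DFT on similar steps. Electronic energies contain no zero-point energy, while a hydrogen moves in this step. A hydrogen bond that is not drawn joins a hydrogen on nitrogen of the substrate to O7 at all three points.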